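`C[C:4](C)=[C:2]=O.C1C[CH:1]=[CH:6]1`

Two bonds have to be made, C4-C1 and C2-C6, and two double bonds, C4-C2 and C6-C1, have to drop to single bonds, in `C[C:4](C)=[C:2]=O.C1C[CH:1]=[CH:6]1>>C[C:4]1(C)[C:2](=O)[C@H:6]2CC[C@@H:1]12`. The step drawn here, read from left to right, is a [2+2] cycloaddition of a ketene with an alkene to a cyclobutanone. On the left, the ketene bears two methyl groups on C4, and C2 is its central carbon, double-bonded to C4 and to oxygen. Its partner is cyclobutene, a four-membered ring with a double bond between C1 and C6 and two methylene groups opposite; C1 and C6 each bear one hydrogen. On the right stands one molecule, two four-membered rings that share C6-C1. The new ring runs C4, C2, C6, C1. In it, C2 is a ketone carbon bonded to C4 and C6, and C4 bears both methyl groups and is bonded to C1. The comparison is of electronic energies in the gas phase; each reaction energy is taken between the separate, relaxed molecules of the two sides; the two levels differ in how the energy is computed, not in the structures: the geometries are those of B3LYP-D3(BJ)/def2-SVP. This step's reaction energy is -25.7 kcal/mol at B3LYP/def2-SVP and -33.2 kcal/mol at B3LYP-D3(BJ)/def2-SVP: a shift of -7.5 kcal/mol. Within the class, over 85 counted steps, the median shift is -6.2 kcal/mol and eight of ten fall between -7.5 kcal/mol and -5.0 kcal/mol; this step, one of those counted, lies at the lower end of that span. For a further step of this class, take 6.2 kcal/mol off its reaction energy at B3LYP/def2-SVP to estimate the one at B3LYP-D3(BJ)/def2-SVP, usually to within 1.3 kcal/mol, that span's farthest reach from its median; such a margin covers the move from one level to the other and says nothing of the error left at the second. On this step: -25.7 kcal/mol less 6.2 kcal/mol gives -31.9 kcal/mol; at B3LYP-D3(BJ)/def2-SVP the calculation gives -33.2 kcal/mol; the two values lie 1.3 kcal/mol apart, inside the margin.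

How often such an estimate holds was counted on some computed cases of the class; for further cases it may hold less often.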